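`C1CCC([C:3](=[O:2])[SiH3:5])C1`

One bond to make, Si5-O2, and one to break, Si5-C3: those are the jobs in `C1CCC([C:3](=[O:2])[SiH3:5])C1>>C1CCC([C:3][O:2][SiH3:5])C1`. As drawn, from left to right, this step is a 1,2-shift of silicon from carbon to oxygen in an acylsilane. The reactant is a carbonyl compound in which C3 has a double bond to O2 and two single bonds, one to Si5 and one to a carbon of a five-membered ring of carbons. Si5 carries three hydrogens, and O2 has no partner beyond C3. In the product Si5 passes from C3 to O2, and O2 stands between C3 and Si5 as a two-coordinate oxygen. C3-O2 drops to a single bond. C3 then has two bonds, to O2 and to the ring carbon, and no hydrogen: a neutral carbene as drawn. Nothing was optimised in a solvent model: the gas-phase geometries are kept, and the energy in such a model is computed on them as they are; as its zero a barrier has the reactant at its lowest located minimum; barriers are told in electronic energy, at B3LYP-D3(BJ)/def2-SVP. This step's barrier stands at 37.6 kcal/mol in the gas phase and at 38.5 kcal/mol in a conductor-like polarizable continuum model of acetonitrile: a change of +0.9 kcal/mol. Taking the 105 counted steps of the class together, the median of the shifts is +1.0 kcal/mol, and +0.2 kcal/mol to +1.7 kcal/mol is the span of eight in ten; this step is one of the counted; it lies within that span. Should a further step of the class come up, the barrier in the gas phase plus 1.0 kcal/mol serves as the estimate of the one in the conductor-like model of acetonitrile; the margin on that is 0.8 kcal/mol (so far does the span reach from its median); what the margin covers is the shift's spread among the counted steps, not a model's error; with 0.8 kcal/mol of margin on 1.0 kcal/mol, eight cases of ten share the sign of the shift, while its size runs from +0.2 kcal/mol to +1.7 kcal/mol: which way is settled, how far is not. With this step's own numbers the rule reads 37.6 kcal/mol plus 1.0 kcal/mol, or 38.6 kcal/mol; the calculation in the conductor-like model of acetonitrile gives 38.5 kcal/mol, a distance of 0.1 kcal/mol, inside the margin; without the 1.0 kcal/mol of the rule the gap is 0.9 kcal/mol. With the geometries unchanged, a better level, ωB97M-V/def2-TZVP, gives this step a gas-phase barrier of 29.9 kcal/mol.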